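`Br[C:6]#[N+:8][O-:1].O=C[C:5](F)=[CH2:7]>>O=C[C@:5]1(F)[O:1][N:8]=[C:6](Br)[CH2:7]1`

`N#C[C:6]#[N+:8][O-:1].O=C[C:5](F)=[CH2:7]>>N#C[C:6]1=[N:8][O:1][C@:5](F)(C=O)[CH2:7]1`

Each of the two reactions drawn here, read from left to right, is a 1,3-dipolar cycloaddition of a nitrile oxide to an alkene.

A single group separates the bromo member from the cyano member: C6 of the nitrile oxide carries a bromine atom in the bromo member and a cyano group in the cyano member. In each nitrile oxide, C6 is triply bonded to N8, which bears a formal positive charge and is joined to O1, which bears a formal negative charge. The alkene is the same molecule in both members: C7 is a methylene end, doubly bonded to C5, and C5 bears a fluorine atom and a formyl group. Two bonds form, C6-C7 and O1-C5, and no bond is drawn as breaking. C7-C5 drops to a single bond, and C6-N8, drawn as a triple bond in the nitrile oxide, stands as a double bond in the product. The varied group sits directly on C6, an atom that gains a bond. Each product is a five-membered ring of O1, N8, C6, C7 and C5, in which C5 retains the fluorine atom and the formyl group and C6 retains the varied group.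

Each structure is the one optimised in the gas phase, and the solvent model is laid on it by a single point; at 1.0 kcal/mol or less a gap counts as too close to call; either member's barrier starts from the separated molecules; electronic energy and the level B3LYP-D3(BJ)/def2-SVP hold for every barrier here. The barriers in the gas phase are 2.7 kcal/mol for the bromo member and 7.8 kcal/mol for the cyano member; between the two lies a gap of 5.1 kcal/mol, the bromo member being the lower. In a conductor-like polarizable continuum model of acetonitrile the barrier is 3.7 kcal/mol for the bromo member and 8.2 kcal/mol for the cyano member, a gap of 4.5 kcal/mol with the bromo member as the lower. Going from the gas phase to the conductor-like model of acetonitrile, the barrier of the bromo member moves by +1.0 kcal/mol, that of the cyano member by +0.4 kcal/mol; taken as the cyano member's barrier less the bromo member's, the gap is +5.1 kcal/mol in the gas phase and +4.5 kcal/mol in the conductor-like model of acetonitrile, a move of 0.6 kcal/mol. Among 781 counted pairs that 884 reactions of the class form, 1.6 kcal/mol is the median size of a barrier's move and 0.3 kcal/mol that of a gap's; eight of ten gaps move by 0.7 kcal/mol or less; among the 445 pairs with a called gap in the gas phase the order is the same in the conductor-like model of acetonitrile for 388, the other way round for 1 and too close to call for 56; this pair is among those counted. If a further pair of this class is in question, carry the gap over from the gas phase to the conductor-like model of acetonitrile unchanged and allow 0.7 kcal/mol, which covers eight cases of ten; a single barrier is another matter: its median move, 1.6 kcal/mol, is at least twice the gap's, 0.3 kcal/mol; the 0.7 kcal/mol comes from the spread of the gaps' moves and holds nothing of the error of the continuum model. For this pair the gap's move is 0.6 kcal/mol: within the 0.7 kcal/mol of eight in ten; the bromo member has the lower barrier in the gas phase and in the conductor-like model of acetonitrile alike: the order holds.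

How often such an estimate holds was counted on some computed cases of the class; for further cases it may hold less often.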